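`C[C:1]1(C)[C:3](=O)[O:4][C@@H:7]1C1OCCO1>>C[C:1](C)=[CH:7]C1OCCO1.O=[C:3]=[O:4]`

`C[C:1]1(C)[C:3](=O)[O:4][C@@H:7]1c1ccoc1>>C[C:1](C)=[CH:7]c1ccoc1.O=[C:3]=[O:4]`

Each of the two reactions drawn here, read from left to right, is a loss of carbon dioxide from a beta-lactone ([2+2] cycloreversion to an alkene).

The 1,3-dioxolan-2-yl member and the 3-furyl member share one four-membered ring, made of C1, C3, O4 and C7. C1 carries two methyl groups, C3 is the carbonyl carbon with its exocyclic oxygen, O4 is the ring oxygen, and C7 carries one hydrogen and the group that differs. In both reactions two bonds break, C1-C3 and C7-O4, and the ring comes apart into two molecules. No new pair of atoms becomes bonded: C1-C7 rises to a double bond, and O4-C3 rises to a double bond. The changed group stands directly on C7, a reacting atom that loses its bond to O4. In the 1,3-dioxolan-2-yl member that group is a saturated five-membered ring with two oxygen atoms, joined to C7 through the carbon between those oxygens. In the 3-furyl member it is an unsaturated five-membered ring with one oxygen atom, joined to C7 through a ring carbon that is not bonded to that oxygen. The products are carbon dioxide, built from C3, O4 and the carbonyl oxygen, and an alkene with two methyl groups on C1 and the hydrogen and the changed group on C7.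

The numbers compared are electronic energies at B3LYP-D3(BJ)/def2-SVP; no lower barrier is named where the two lie within 1.0 kcal/mol; each structure is the one optimised in the gas phase, with the solvent model added by a single-point calculation; both members' barriers are counted from the reactant at its lowest located minimum.

The 1,3-dioxolan-2-yl member's barrier stands at 38.9 kcal/mol and the 3-furyl member's at 32.6 kcal/mol in the gas phase: the two lie 6.3 kcal/mol apart, and the 3-furyl member has the lower barrier.

The barriers in a conductor-like polarizable continuum model of toluene are 38.5 kcal/mol for the 1,3-dioxolan-2-yl member and 29.4 kcal/mol for the 3-furyl member; between the two lies a gap of 9.1 kcal/mol, the 3-furyl member being the lower.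

The barriers move by -0.4 kcal/mol for the 1,3-dioxolan-2-yl member and by -3.2 kcal/mol for the 3-furyl member between the gas phase and the conductor-like model of toluene; the gap, the 3-furyl member's barrier less the 1,3-dioxolan-2-yl member's, goes from -6.3 kcal/mol to -9.1 kcal/mol: a move of 2.8 kcal/mol.

Over 196 counted pairs, made of 106 reactions of this class, by size, the median move is 2.2 kcal/mol for a barrier and 0.8 kcal/mol for a gap, and eight gaps of ten move by 1.6 kcal/mol or less; among the 151 pairs with a called gap in the gas phase the order is the same in the conductor-like model of toluene for 145, the other way round for none and too close to call for 6; this pair is one of those counted.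

With a further pair of the class in view, take the gap in the gas phase as the estimate of the gap in the conductor-like model of toluene, usually to within 1.6 kcal/mol; a single barrier is another matter: its median move, 2.2 kcal/mol, is at least twice the gap's, 0.8 kcal/mol; the 1.6 kcal/mol comes from the spread of the gaps' moves and says nothing of the error of the continuum model.

This pair's gap moves by 2.8 kcal/mol, beyond the allowance of 1.6 kcal/mol; the pair's order holds: the 3-furyl member has the lower barrier in the gas phase and in the conductor-like model of toluene.

How often such an estimate holds was counted on some computed cases of the class; for further cases it may hold less often.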